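The bonds to be made and broken are named by the atom labels of the reaction as drawn: `CN1[CH2:1][CH:6]=[C:8](c2ccc(Cl)cc2)[CH2:9]1>>Cn1[cH:1][cH:6][c:8](-c2ccc(Cl)cc2)[cH:9]1.[H][H]`. As drawn, from left to right, this step is a loss of dihydrogen from a five-membered ring (a 1,4-elimination across the ring). The reactant, `CN1[CH2:1][CH:6]=[C:8](c2ccc(Cl)cc2)[CH2:9]1`, is a five-membered ring of four carbons and one nitrogen. That nitrogen bears a methyl group and is bonded to C1 and to C9, so both of these carbons flank it. C1 and C9 are methylene carbons, each with two hydrogens: H1 is one of the pair on C1, and H9 is one of the pair on C9. C6 bears one hydrogen and is joined to C1. C8 bears no hydrogen; it carries a phenyl ring with chlorine at the para position and is joined to C9. The double bond of the ring lies between C6 and C8. The two reacting carbons therefore differ in their neighbours as drawn: C1 is attached to a ring carbon with a hydrogen, C9 to the ring carbon with the aryl group. Around the ring, C1 and C9 are separated by the nitrogen on one side and by C6 and C8 on the other. Two bonds break, H1-C1 and C9-H9, and one forms, H1-H9, between hydrogens drawn on different carbons of the ring; `[H][H]` is the small product. In the other product, the pyrrole `Cn1[cH:1][cH:6][c:8](-c2ccc(Cl)cc2)[cH:9]1`, C1-C6 rises to a double bond, C8-C9 rises to a double bond and C6-C8 drops to a single bond, while C1 and C9 each bear one hydrogen. B3LYP-D3(BJ)/def2-SVP, gas phase, for energies, geometries and harmonic frequencies alike; in this class one molecule passes through the saddle point, and both barriers count from the reactant at its lowest located minimum. The energy that vibrations keep at absolute zero, the zero-point energy, differs between starting point and saddle point: that difference is added. The barrier goes from 45.8 kcal/mol in electronic energy to 41.2 kcal/mol with zero-point energy: by -4.6 kcal/mol. Four in five of 159 counted reactions of the class show a correction from -5.1 kcal/mol to -4.5 kcal/mol, median -4.6 kcal/mol. For a further reaction of the class: its electronic barrier less 4.6 kcal/mol, margin 0.5 kcal/mol: enough in at least four of five counted reactions. 45.8 kcal/mol less 4.6 kcal/mol leaves 41.2 kcal/mol; computed: 41.2 kcal/mol; the gap, 0.0 kcal/mol, lies inside the margin.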